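`CC[N+:5](=[CH2:6])[C-:3](C#N)[C:4](C1CCCC1)=[O:7]>>CC[N:5]1[CH2:6][O:7][C:4](C2CCCC2)=[C:3]1C#N`

`CC[N+:5](=[CH2:6])[C-:3](C#N)[C:4](C(C)(C)C)=[O:7]>>CC[N:5]1[CH2:6][O:7][C:4](C(C)(C)C)=[C:3]1C#N`

As drawn, from left to right, either reaction is a ring closure of an acyl azomethine ylide to a 4-oxazoline.

The one change between the two structures lies on C4: the cyclopentyl member carries a cyclopentyl ring there, and the tert-butyl member carries a tert-butyl group. In both members C4 is the carbonyl carbon of an acyl group, double-bonded to O7 and attached to C3, the formally negative carbon. C3 also bears a cyano group and is joined to N5, the formally positive nitrogen. N5 carries an ethyl group and is double-bonded to the methylene carbon C6. Each reactant is an open chain running C6, N5, C3, C4, O7, and its two ends, C6 and O7, share no bond. In both reactions C6-O7 forms and closes the ring. No bond breaks as drawn. N5-C6 drops to a single bond, C4-O7 drops to a single bond, and C3-C4 rises to a double bond. The varied group therefore sits on C4, next to O7, one end of the new bond. Each product is a neutral five-membered ring. Its ring atoms run N5, C6, O7, C4, C3, with the cyano group on C3, the varied group on C4 and the ethyl group on N5.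

The zero of both barriers is the reactant at its lowest located minimum; no lower barrier is named where the two lie within 1.0 kcal/mol; the barriers are given in electronic energy, all of them at B3LYP-D3(BJ)/def2-SVP; both media use one set of geometries, optimised in the gas phase.

In the gas phase one finds a barrier of 10.0 kcal/mol for the cyclopentyl member and of 7.6 kcal/mol for the tert-butyl member: the two lie 2.4 kcal/mol apart, and the tert-butyl member has the lower barrier.

In a conductor-like polarizable continuum model of acetonitrile the barrier is 10.4 kcal/mol for the cyclopentyl member and 7.6 kcal/mol for the tert-butyl member: the two lie 2.8 kcal/mol apart, and the tert-butyl member has the lower barrier.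

The cyclopentyl member's barrier moves by +0.4 kcal/mol from the gas phase to the conductor-like model of acetonitrile, the tert-butyl member's by 0.0 kcal/mol; the gap between the two, counted as the tert-butyl member's barrier less the cyclopentyl member's, changes from -2.4 kcal/mol to -2.8 kcal/mol, by 0.4 kcal/mol.

For the 30 pairs counted in this class, which 33 reactions make up, the same change of medium moves a barrier by 0.9 kcal/mol in the median and a pair's gap by 0.4 kcal/mol, sizes without sign; eight of ten gaps move by 0.8 kcal/mol or less; where the gap is called in the gas phase, in 16 pairs, the order holds in the conductor-like model of acetonitrile in 14, turns in none and is too close to call in 2; this pair is among those counted.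

As for a further pair of this class, the gap in the gas phase stands for the gap in the conductor-like model of acetonitrile, give or take 0.8 kcal/mol in eight cases of ten; a single barrier is another matter: its median move, 0.9 kcal/mol, is at least twice the gap's, 0.4 kcal/mol; none of these numbers says how accurate the continuum model is.

Worked on this pair: a move of 0.4 kcal/mol, within the allowance of 0.8 kcal/mol; and the order stands: the lower barrier is the tert-butyl member's in the gas phase and in the conductor-like model of acetonitrile.

How often such an estimate holds was counted on some computed cases of the class; for further cases it may hold less often.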